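The ring of atoms in which the bonds change can be read off the reaction as drawn: `CC(=O)[C:8]#[N+:7][O-:3].CN(C)C(=O)[C:9]#[CH:4]>>CC(=O)[c:8]1[n:7][o:3][cH:4][c:9]1C(=O)N(C)C`. At the saddle point the reacting atoms C8, N7, O3, C4 and C9 form a ring of five atoms.

As drawn, from left to right, this step is a 1,3-dipolar cycloaddition of a nitrile oxide to an alkyne.

Which molecule brings which atoms? The nitrile oxide `CC(=O)[C:8]#[N+:7][O-:3]` brings the chain C8, N7, O3. C8 is joined to N7 by a triple bond, N7 carries a formal positive charge, and O3, bonded to N7 alone, carries a formal negative charge. The alkyne `[CH:4]#[C:9]C(=O)N(C)C` brings C9 and C4, joined by a triple bond.

What sits on the reacting atoms? C8 bears an acetyl group, attached through its carbonyl carbon, and that carbon also holds a methyl group. C9 bears a dimethylamide group, likewise attached through its carbonyl carbon, with two methyl groups on the amide nitrogen. C4 bears one hydrogen and is the terminal carbon of the alkyne. N7 and O3 bear no group at all. Each partner therefore has a carbonyl group right next to one reacting carbon.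

Which bonds form? There are two. The new bond C8-C9 joins the carbon of the nitrile oxide to the amide-bearing carbon of the alkyne. The new bond O3-C4 joins the oxygen of the nitrile oxide to the hydrogen-bearing carbon of the alkyne.

Does any bond break as drawn? None does. N7 stays bonded to both C8 and O3, and C9 stays bonded to C4. C8-N7 and C9-C4 are triple bonds in the reactants, and both stand as ring bonds in the product `CC(=O)[c:8]1[n:7][o:3][cH:4][c:9]1C(=O)N(C)C`, an isoxazole, where N7-O3 is a ring bond as well. The formal charges on N7 and O3 are gone from the product as drawn.

Where do the groups end up? Going round the isoxazole, the atoms run C8, N7, O3, C4, C9 and back to C8. The acetyl group stays on C8 and the dimethylamide group stays on C9, and these two groups are neighbours on the ring. The hydrogen stays on C4, between O3 and C9.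

Counted from the complex of the two partners, the energies are electronic, at B3LYP-D3(BJ)/def2-SVP in the gas phase; how far a bond has come is measured by the share made of its change in Wiberg bond order from end to end of the path. This step's barrier is 17.6 kcal/mol and its reaction energy -71.8 kcal/mol. The saddle point in numbers: C8-C9 2.24 Å (bond order 0.25) and O3-C4 2.36 Å (bond order 0.19). On the mean the two forming bonds have come 18% of their way at the saddle point; the 118 steps of its class computed alike show a median of 18%, eight of ten between 16% and 20%: this step lies inside that span. Cut in two at their median reaction energy, -76.2 kcal/mol, these steps part so: the more downhill half has its saddle points at a median of 17%, the other half at 19%: in this class the bonds have come less far at the saddle points of the more downhill steps; this step is of the less downhill half. Over 87 classes computed alike the classes' saddle points lie at a median of 27% in the most downhill third of the classes, by their median reaction energies (-107.9 kcal/mol to -31.5 kcal/mol), of 39% in the middle third and of 51% in the third at the uphill end (-9.5 kcal/mol to +39.7 kcal/mol); this step's class, at -76.2 kcal/mol, stands in the first third; for related steps textbooks know this direction, the more downhill the earlier the saddle point, as the Hammond postulate. In this step's class the bonds have come within 2 points of the class's median in eight of ten or more of the steps: so much to allow for on a next step of the class; less far the more downhill that next step is.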